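`O=[N+]([O-])c1ccc([C:7](=[O:3])/[CH:5]=[CH:2]\[O:4][SiH3:6])cc1`

On the left-hand side, the silyl group sits on O4, O4 sits on C2, and C5 links C2 to C7, which carries the carbonyl oxygen O3 and the nitrophenyl ring: `O=[N+]([O-])c1ccc([C:7](=[O:3])/[CH:5]=[CH:2]\[O:4][SiH3:6])cc1>>O=[N+]([O-])c1ccc(/[C:7]([O:3][SiH3:6])=[CH:5]/[CH:2]=[O:4])cc1`.

What has to change? O3-Si6 forms and O4-Si6 breaks. C5-C2 drops to a single bond and C2-O4 rises to a double bond. C7-C5 rises to a double bond and O3-C7 drops to a single bond. The nitrophenyl ring and its nitro group take part in none of these bonds. As drawn, from left to right, this step is a 1,5-shift of a silyl group between the two oxygens of a silyl enol ether of a 1,3-dicarbonyl compound.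

What would one expect from the structures alone? The forecaster reasoned that the reactant's geometry would bring O3 and O4 near each other. The forecaster pictured a cyclic transition state with silicon bound to both oxygens at once. Silicon should accept such a hypervalent arrangement readily, and the unsubstituted silyl group should add no penalty of its own.

And the two ends? The forecaster argued that a ketone carbonyl should be more stable than an aldehyde carbonyl. It reasoned that the nitrophenyl ring would benefit from conjugation to the ketone and gain little on the enol ether carbon. The silicon-oxygen bonds on the two sides should be similar, so the exchange of carbonyls was expected to leave the product uphill.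

How high is the barrier, then? For the count, barriers are counted from the reactant at its lowest located minimum; unless something else is named they are given in electronic energy, in the gas phase, at ωB97M-V/def2-TZVP//B3LYP-D3(BJ)/def2-SVP. The calculation gives a barrier of 6.1 kcal/mol in electronic energy above the reactant at its lowest located minimum at ωB97M-V/def2-TZVP//B3LYP-D3(BJ)/def2-SVP in the gas phase. The blind forecast of 17.0 kcal/mol for the barrier in electronic energy above the reactant at its lowest located minimum at ωB97M-V/def2-TZVP//B3LYP-D3(BJ)/def2-SVP in the gas phase was 10.9 kcal/mol too high.

From where else can the climb be counted? The minimum at the reactant end of the path is a starting point of its own, and from it the calculation has a barrier of 6.1 kcal/mol in electronic energy above the minimum at the reactant end of the path at ωB97M-V/def2-TZVP//B3LYP-D3(BJ)/def2-SVP in the gas phase.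

What do other levels give on the same geometries? With the saddle point and the minima on both sides kept as optimised at B3LYP-D3(BJ)/def2-SVP, the barrier in electronic energy above the reactant at its lowest located minimum in the gas phase comes to 5.9 kcal/mol at B3LYP-D3(BJ)/def2-SVP, 6.2 kcal/mol at B3LYP-D3(BJ)/def2-TZVP, 8.0 kcal/mol at M06-2X/6-311+G(d,p) and 6.1 kcal/mol at ωB97M-V/def2-TZVP. In one comparison, going from B3LYP-D3(BJ)/def2-SVP to B3LYP-D3(BJ)/def2-TZVP//B3LYP-D3(BJ)/def2-SVP, in electronic energy in the gas phase, moves the barrier, counted from the reactant at its lowest located minimum, by 0.3 kcal/mol, which counts as about the same. In the other, going from B3LYP-D3(BJ)/def2-SVP to M06-2X/6-311+G(d,p)//B3LYP-D3(BJ)/def2-SVP, in electronic energy in the gas phase, raises the barrier, counted from the reactant at its lowest located minimum, by 2.1 kcal/mol.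

Where does the step lead? The path shows a reaction energy of 1.1 kcal/mol in electronic energy between the minima at the two ends of the path at ωB97M-V/def2-TZVP//B3LYP-D3(BJ)/def2-SVP in the gas phase. The two sides have a reaction energy of 1.1 kcal/mol in electronic energy between the separate, relaxed molecules of the two sides at ωB97M-V/def2-TZVP//B3LYP-D3(BJ)/def2-SVP in the gas phase. The step shows a reaction energy of 0.8 kcal/mol in electronic energy between the minima at the two ends of the path at B3LYP-D3(BJ)/def2-SVP in the gas phase. The blind forecast of 3.0 kcal/mol for the reaction energy in electronic energy between the separate, relaxed molecules of the two sides at ωB97M-V/def2-TZVP//B3LYP-D3(BJ)/def2-SVP in the gas phase was 1.9 kcal/mol too high, which counts as a hit.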